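The reactant `CC[C:5](=[O:2])/[CH:4]=[C:6](/C)[O:3][C:1](=O)c1ncco1` carries an ethyl group and a doubly bonded oxygen, O2, on the ketone carbon C5. Beside C5 stands the alkene carbon C4, which bears one hydrogen and is doubly bonded to C6. C6 bears a methyl group and the ester oxygen O3. O3 is singly bonded to the acyl carbon C1, and C1 bears its own carbonyl oxygen, which carries no label, and an oxazole ring. That ring has five members, among them one nitrogen and one oxygen, and it is joined to C1 through the carbon lying between these two heteroatoms. The reaction as drawn is `CC[C:5](=[O:2])/[CH:4]=[C:6](/C)[O:3][C:1](=O)c1ncco1>>CC/[C:5]([O:2][C:1](=O)c1ncco1)=[CH:4]/[C:6](C)=[O:3]`. As drawn, from left to right, this step is a 1,5-shift of an acyl group between the two oxygens of an enol ester of a 1,3-dicarbonyl compound.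

C1 is the atom that changes partners: the O3-C1 bond breaks and the new O2-C1 bond forms, and the acyl group, oxazole ring included, passes from O3 to O2. The chain O2, C5, C4, C6, O3 links the two oxygens, and each of its four bonds changes as drawn: O2-C5 drops to a single bond, C5-C4 rises to a double bond, C4-C6 drops to a single bond, and C6-O3 rises to a double bond. In the product `CC/[C:5]([O:2][C:1](=O)c1ncco1)=[CH:4]/[C:6](C)=[O:3]`, the enol ester now stands at C5, which bears the ethyl group, O2 and a double bond to C4, while C6 is a ketone carbon bearing the methyl group and O3 as its carbonyl oxygen. The ethyl group on C5 and the methyl group on C6 make the two ends of the chain different, and reactant and product are two distinct isomers.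

Both barriers are electronic energies in the gas phase, counted from the reactant at its lowest located minimum, on geometries from B3LYP-D3(BJ)/def2-SVP. From B3LYP-D3(BJ)/def2-SVP to ωB97M-V/def2-TZVP this step's barrier goes from 14.4 kcal/mol to 15.3 kcal/mol: by +0.9 kcal/mol. Eight of ten of the 160 steps of its class computed alike show a move between +1.0 kcal/mol and +2.9 kcal/mol, with a median of +1.8 kcal/mol: this step lies under the lower end of that span. What to allow for on a next step of this class computed alike: 1.1 kcal/mol around the barrier at B3LYP-D3(BJ)/def2-SVP with the class's median added, as in eight of ten or more of these steps. Held against this step: the sum, 16.2 kcal/mol, lies 0.9 kcal/mol from the barrier at ωB97M-V/def2-TZVP, 15.3 kcal/mol: inside the allowance.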